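As drawn in `C[C:1]1=[C:8](C=O)[C@:11]2(F)[C:5](=O)[O:4][C@H:6]1[CH:2]=[CH:7]2>>O=[C:5]=[O:4].C[c:1]1[cH:6][cH:2][cH:7][c:11](F)[c:8]1C=O`, a fluorine atom sits on C11 and a formyl group on its neighbour C8, and a methyl group sits on C1, the neighbour of C6. The other ring neighbours of these two reacting carbons, C7 and C2, each bear one hydrogen, as does C6 itself. The reactant holds a ring of six carbon atoms with two double bonds. These join C1 to C8 and C2 to C7. An ester group links the opposite ring atoms C11 and C6: C11 is bonded to the carbonyl carbon C5, C5 to O4, and O4 to C6. In this step C11-C5 and C6-O4 break, and C5 departs with O4 and the carbonyl oxygen as carbon dioxide, in which O4-C5 rises to a double bond. What is new in the second product is a benzene ring, with C11 bearing only its fluorine and C6 only its hydrogen outside the ring.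

47 reactions that we have computed ourselves make up a card (the numbers of one class's reactions, counted together) of this reaction's class: each is, as drawn, a retro-Diels-Alder loss of carbon dioxide from the bicyclic adduct of a 2-pyrone and an alkyne; without exception they start from the adduct of 2-pyrone, or a 2-pyrone with one group at position 3, 4, 5 or 6, and a disubstituted alkyne; each holds 11 to 15 non-hydrogen atoms in all. Electronic energies throughout, at ωB97M-V/def2-TZVP//B3LYP-D3(BJ)/def2-SVP in the gas phase; barriers are measured from the minimum at the reactant end of the path. From 16.9 kcal/mol to 21.3 kcal/mol run the middle eight tenths of the card's barriers; the median of all is 19.2 kcal/mol. The card checks itself: one member is left out and estimated by the median of the rest, and so each in turn; the mean miss is 1.9 kcal/mol, and 68% of the members are met within two kcal/mol. The card's estimate for this reaction, made without it, comes to 19.2 kcal/mol. This reaction's own calculation finds a barrier of 20.5 kcal/mol. The range of eight in ten of the card's barriers has this one inside it. By 1.3 kcal/mol the estimate is too low: a miss smaller than the card's mean error, 1.9 kcal/mol. At the saddle point, eight of ten of the card's reactions show C11-C5 at 1.67 Å to 1.81 Å; estimate 1.73 Å, calculation 1.77 Å; eight of ten of the card's reactions show C6-O4 at 1.88 Å to 1.96 Å; estimate 1.93 Å, calculation 1.90 Å.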